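`[N-:3]=[N+:4]=[O:7].CCOC(=O)[CH:5]=[C:8](C)C>>CCOC(=O)[C@H:5]1[N:3]=[N:4][O:7][C:8]1(C)C`

`[N-:3]=[N+:4]=[O:7].CC(C)C[CH:5]=[C:8](C)C>>CC(C)C[C@@H:5]1[N:3]=[N:4][O:7][C:8]1(C)C`

Read from left to right, both reactions drawn here are of one class: each is a 1,3-dipolar cycloaddition of nitrous oxide to an alkene.

Just one thing differs between the two drawings: the group on C5 of the alkene. In the ethoxycarbonyl member, C5 is bonded to the carbonyl carbon of an ester group; in the isobutyl member, it is bonded to the methylene end of a saturated branched chain. That group stands directly on a reacting atom, one that takes on a new bond. The rest is common to both reactions. Nitrous oxide is drawn as the chain N3, N4, O7, with a formal minus charge on the terminal nitrogen N3 and a formal plus charge on the central nitrogen N4. In the alkene, C5 also carries one hydrogen, and C8 carries two methyl groups. Two bonds form: O7-C8 and N3-C5. C8-C5 drops to a single bond, and so does O7-N4. No bond breaks outright. Each product is a neutral five-membered ring running C5, N3, N4, O7, C8 and back to C5, with a double bond drawn between N3 and N4 and no formal charges left.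

The numbers compared are barriers at B3LYP-D3(BJ)/def2-SVP in the gas phase; each structure is optimised at B3LYP-D3(BJ)/def2-SVP, and the harmonic frequencies are computed on it at the same level; two barriers that lie 1.0 kcal/mol or less apart count as too close to call; for either member a barrier is the height above the separated molecules; a free energy here means 298.15 K and an ideal gas at 1 atm for every molecule; at the saddle point the two molecules move as one: of two molecules' translation and rotation only one molecule's is left, and the free energy counts that loss where the electronic energy does not.

The barriers in electronic energy are 24.0 kcal/mol for the ethoxycarbonyl member and 22.3 kcal/mol for the isobutyl member: the isobutyl member has the lower barrier, by 1.7 kcal/mol.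

In free energy one finds a barrier of 36.1 kcal/mol for the ethoxycarbonyl member and of 34.7 kcal/mol for the isobutyl member; the gap is 1.4 kcal/mol, and the lower barrier is the isobutyl member's.

With the change of the kind of energy the ethoxycarbonyl member's barrier moves by +12.1 kcal/mol and the isobutyl member's by +12.4 kcal/mol; taken as the isobutyl member's barrier less the ethoxycarbonyl member's, the gap is -1.7 kcal/mol in electronic energy and -1.4 kcal/mol in free energy, a move of 0.3 kcal/mol.

Among 214 counted pairs that 201 reactions of the class form, by size, the median move is 12.1 kcal/mol for a barrier and 0.3 kcal/mol for a gap, and eight gaps of ten move by 0.7 kcal/mol or less; of the 120 pairs whose gap is called in electronic energy, the order in free energy is the same in 103, the reverse in none and too close to call in 17; this pair is among those counted.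

For a further pair of this class, carry the gap over from electronic energy to free energy unchanged and allow 0.7 kcal/mol, which covers eight cases of ten; the barriers themselves move at least twice as far: 12.1 kcal/mol in the median against 0.3 kcal/mol; these numbers are on the change of the kind of energy alone, not on how true the harmonic treatment is.

For this pair the gap's move is 0.3 kcal/mol: within the 0.7 kcal/mol that covers eight cases of ten; and the order stands: the lower barrier is the isobutyl member's in electronic energy and in free energy.

How often such an estimate holds was counted on some computed cases of the class; for further cases it may hold less often.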